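The two reactions as drawn are `C[C:7](=O)[O:8]/[C:3](C)=[CH:4]\[C:9](C)=[N:1]\C(F)(F)F>>C[C:7](=O)[N:1](C(F)(F)F)/[C:9](C)=[CH:4]\[C:3](C)=[O:8]` for the trifluoromethyl member and `C[C:7](=O)[O:8]/[C:3](C)=[CH:4]\[C:9](C)=[N:1]\c1ccco1>>C[C:7](=O)[N:1](c1ccco1)/[C:9](C)=[CH:4]\[C:3](C)=[O:8]` for the 2-furyl member. Read from left to right, both reactions drawn here are of one class: each is a 1,5-shift of an acyl group from oxygen to nitrogen.

The reacting skeleton is the same in both. Each reactant carries an acetyl group, with C7 as its carbonyl carbon, on O8. O8 stands on C3, a double bond joins C3 to C4, and a single bond joins C4 to C9. C9 is joined by a double bond to N1, which makes each reactant an enol ester and an imine in one molecule. C3 and C9 each bear a methyl group, and C4 bears one hydrogen.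

In both reactions N1-C7 forms and O8-C7 breaks. Along the chain between O8 and N1, C3-O8 rises to a double bond and C9-C4 rises to a double bond, while C4-C3 drops to a single bond and N1-C9 drops to a single bond.

The one group that is changed is the substituent on N1. In the trifluoromethyl member, N1 carries a carbon with three fluorine atoms. In the 2-furyl member, N1 carries a furan ring through the ring carbon next to the ring oxygen. The furan ring has five atoms, one of them oxygen. Either group is bonded directly to N1, the atom that gains the bond to C7, and it stays there in the product.

Each product is a ketone at C3, with a double bond between C4 and C9. Its N1 carries C9, the acetyl group and the varied group.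

Both members' barriers are counted from the reactant at its lowest located minimum; the numbers compared are barriers at B3LYP-D3(BJ)/def2-SVP in the gas phase; two barriers that lie 1.0 kcal/mol or less apart count as too close to call; each structure is optimised at B3LYP-D3(BJ)/def2-SVP, and the harmonic frequencies are computed on it at the same level; 298.15 K and 1 atm, ideal gas, are the conditions of the free energies. In electronic energy the barrier is 12.5 kcal/mol for the trifluoromethyl member and 10.4 kcal/mol for the 2-furyl member; between the two lies a gap of 2.1 kcal/mol, the 2-furyl member being the lower. For the trifluoromethyl member the barrier in free energy is 13.4 kcal/mol, for the 2-furyl member it is 11.5 kcal/mol; the gap is 1.9 kcal/mol, and the lower barrier is the 2-furyl member's. The trifluoromethyl member's barrier moves by +0.9 kcal/mol from electronic energy to free energy, the 2-furyl member's by +1.1 kcal/mol; the 2-furyl member's barrier less the trifluoromethyl member's makes a gap of -2.1 kcal/mol before the change and of -1.9 kcal/mol after, a move of 0.2 kcal/mol. Over 171 counted pairs, made of 150 reactions of this class, barriers move by 2.2 kcal/mol in the median, gaps by 0.4 kcal/mol, each taken without its sign; in eight of ten pairs the gap moves by 1.0 kcal/mol at most; where the gap is called in electronic energy, in 104 pairs, the order holds in free energy in 93, turns in none and is too close to call in 11; this pair is one of those counted. When a further pair of the class is taken up, the gap in electronic energy carries over to free energy as it is, within 1.0 kcal/mol in eight cases of ten; the barriers themselves move at least twice as far: 2.2 kcal/mol in the median against 0.4 kcal/mol; the 1.0 kcal/mol comes from the spread of the gaps' moves and holds nothing of the error of the harmonic treatment. This pair's gap moves by 0.2 kcal/mol, within the 1.0 kcal/mol that eight of ten keep; the 2-furyl member has the lower barrier in electronic energy and in free energy alike: the order holds.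

How often such an estimate holds was counted on some computed cases of the class; for further cases it may hold less often.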